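`CO[C:8](C)=[C:1]=O.CCC[CH:7]=[O:3]>>CCC[C@@H:7]1[C@:8](C)(OC)[C:1](=O)[O:3]1`

`CC(C)[C:8](C)=[C:1]=O.CCC[CH:7]=[O:3]>>CCC[C@H:7]1[C@@:8](C)(C(C)C)[C:1](=O)[O:3]1`

The two reactions drawn here belong to one class: read from left to right, each is a [2+2] cycloaddition of a ketene with a carbonyl compound to a beta-lactone.

The one change between the two structures is the group on C8, an atom that gains a bond in the reaction: the methoxy member carries a methoxy group there, bound through its oxygen, and the isopropyl member carries an isopropyl group, bound through its central carbon. In both members C8 is the substituted end of the ketene, bears a methyl group as well, and is doubly bonded to C1, which in turn is doubly bonded to the ketene oxygen. The partner in both is butanal, whose carbonyl carbon C7 bears a propyl chain and a hydrogen and is doubly bonded to O3. In both reactions, C8-C7 forms and C1-O3 forms. Meanwhile, C8-C1 drops to a single bond and C7-O3 drops to a single bond. Each product is a four-membered ring of three carbons and one oxygen. Its ring sequence is C7, C8, C1, O3. In it, C1 is the carbonyl carbon of the lactone, with the former ketene oxygen outside the ring, and C8 is a quaternary carbon bearing the methyl group and the changed group.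

A gap is called only where it is larger than 1.0 kcal/mol; the barriers are told at B3LYP-D3(BJ)/def2-SVP, in the gas phase, all of them; a barrier means, for both members, the height above the separated molecules; no structure is optimised anew for the other kind of energy: geometries and harmonic frequencies are those of B3LYP-D3(BJ)/def2-SVP; the free energies are for 298.15 K, each molecule taken as an ideal gas at 1 atm; at the saddle point the two molecules move as one: of two molecules' translation and rotation only one molecule's is left, and the free energy counts that loss where the electronic energy does not.

In electronic energy the calculation gives 11.2 kcal/mol for the methoxy member and 22.4 kcal/mol for the isopropyl member, a gap of 11.2 kcal/mol with the methoxy member as the lower.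

In free energy, the methoxy member has a barrier of 26.1 kcal/mol and the isopropyl member one of 37.4 kcal/mol: the two lie 11.3 kcal/mol apart, and the methoxy member has the lower barrier.

From electronic energy to free energy the methoxy member's barrier moves by +14.9 kcal/mol and the isopropyl member's by +15.0 kcal/mol: the gap (the isopropyl member's barrier less the methoxy member's) goes from +11.2 kcal/mol to +11.3 kcal/mol and so moves by 0.1 kcal/mol.

With 461 pairs of 357 reactions of this class counted, a barrier's move has a median size of 14.1 kcal/mol, a gap's move one of 0.3 kcal/mol, and eight of ten gaps move by no more than 0.8 kcal/mol; where the gap is called in electronic energy, in 338 pairs, the order holds in free energy in 325, turns in none and is too close to call in 13; the count holds this pair too.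

With a further pair of the class in view, take the gap in electronic energy as the estimate of the gap in free energy, usually to within 0.8 kcal/mol; against a gap's 0.3 kcal/mol, a barrier's own median move is 14.1 kcal/mol: twice as much or more; these numbers leave aside how near the harmonic treatment comes to the truth.

This pair's gap moves by 0.1 kcal/mol, within the 0.8 kcal/mol that eight of ten keep; the methoxy member has the lower barrier in electronic energy and in free energy alike: the order holds.

How often such an estimate holds was counted on some computed cases of the class; for further cases it may hold less often.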